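The structures as drawn, `O=c1o[cH:4][cH:8][cH:3][c:5]1C(F)(F)F.c1coc([C:9]#[CH:7])n1>>O=C1O[C@@H:4]2[CH:8]=[CH:3][C@@:5]1(C(F)(F)F)[C:9](c1ncco1)=[CH:7]2`, put a trifluoromethyl group directly on C5, and the same atom stands next to the lactone carbonyl carbon. C4, at the other end of the reacting span, carries a hydrogen and is bonded to the ring oxygen. On the alkyne, C9 bears the oxazole ring through that ring's carbon between nitrogen and oxygen, and C7 is the terminal carbon with its hydrogen. As drawn, from left to right, this step is a Diels-Alder reaction of a 2-pyrone with an alkyne. Two bonds form, C5-C9 and C4-C7. C3-C8 rises to a double bond, C7-C9 drops from a triple to a double bond, and C5-C3 and C8-C4 each drop to a single bond. The lactone unit stays in the product as a bridge between C5 and C4.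

How high is the barrier to this step? The saddle point is one structure, yet its energy can be quoted at several levels and in several media. Which quantity is meant, and how far does the figure depend on that choice?

Barriers are counted from the separated molecules; unless something else is named they are given in electronic energy, in the gas phase, at ωB97M-V/def2-TZVP//B3LYP-D3(BJ)/def2-SVP. The step carries a barrier of 24.4 kcal/mol in electronic energy above the separated molecules at ωB97M-V/def2-TZVP//B3LYP-D3(BJ)/def2-SVP in the gas phase.

What happens when the geometries stay as they are and only the level of the energy is exchanged? On the geometries optimised at B3LYP-D3(BJ)/def2-SVP, the saddle point's and those of the minima on both sides, the barrier in electronic energy above the separated molecules in the gas phase comes to 16.3 kcal/mol at B3LYP-D3(BJ)/def2-SVP, 24.3 kcal/mol at B3LYP/6-31G(d), 15.0 kcal/mol at B3LYP-D3(BJ)/6-31G(d), 17.9 kcal/mol at PBE0-D3(BJ)/def2-TZVP and 24.4 kcal/mol at ωB97M-V/def2-TZVP. Each entry can be set against the level of the geometries themselves. In the first comparison, going from B3LYP-D3(BJ)/def2-SVP to B3LYP/6-31G(d)//B3LYP-D3(BJ)/def2-SVP, in electronic energy in the gas phase, raises the barrier, counted from the separated molecules, by 8.0 kcal/mol. In the second, going from B3LYP-D3(BJ)/def2-SVP to B3LYP-D3(BJ)/6-31G(d)//B3LYP-D3(BJ)/def2-SVP, in electronic energy in the gas phase, lowers the barrier, counted from the separated molecules, by 1.3 kcal/mol. In the third, going from B3LYP-D3(BJ)/def2-SVP to PBE0-D3(BJ)/def2-TZVP//B3LYP-D3(BJ)/def2-SVP, in electronic energy in the gas phase, raises the barrier, counted from the separated molecules, by 1.6 kcal/mol.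

What of the medium? Two solvents enter the calculation, each through two continuum models. With the first solvent, going from the gas phase to a conductor-like polarizable continuum model of acetonitrile at B3LYP-D3(BJ)/def2-SVP, in electronic energy, moves the barrier, counted from the separated molecules, by 0.4 kcal/mol, which counts as about the same. Its second model adds this comparison: going from the gas phase to the SMD (solvation model based on density) continuum model of acetonitrile at B3LYP-D3(BJ)/def2-SVP, in electronic energy, moves the barrier, counted from the separated molecules, by 0.8 kcal/mol, which counts as about the same. Turning to the other solvent, going from the gas phase to a conductor-like polarizable continuum model of toluene at B3LYP-D3(BJ)/def2-SVP, in electronic energy, moves the barrier, counted from the separated molecules, by 0.3 kcal/mol, which counts as about the same. Finally, going from the gas phase to the SMD (solvation model based on density) continuum model of toluene at B3LYP-D3(BJ)/def2-SVP, in electronic energy, moves the barrier, counted from the separated molecules, by 0.4 kcal/mol, which counts as about the same.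

The step ends in `O=C1O[C@@H]2C=C[C@@]1(C(F)(F)F)C(c1ncco1)=C2`. The step has a reaction energy in electronic energy between the minima at the two ends of the path at B3LYP-D3(BJ)/def2-SVP in the gas phase that comes to -27.8 kcal/mol. It also has a reaction energy in electronic energy between the minima at the two ends of the path at ωB97M-V/def2-TZVP//B3LYP-D3(BJ)/def2-SVP in the gas phase that comes to -31.6 kcal/mol.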